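How high is the climb when two open-chain molecules close into a single ring, and where does the cost of that climb lie?

The step as drawn is `C[C:8]#[N+:4][O-:5].CCN(C)[C:1]#[N:7]>>CCN(C)[c:1]1[o:5][n:4][c:8](C)[n:7]1`. The step drawn here, read from left to right, is a 1,3-dipolar cycloaddition of a nitrile oxide to a nitrile. Partner A is `C[C:8]#[N+:4][O-:5]`, which bears N4, O5 and C8, and partner B is `CCN(C)[C:1]#[N:7]`, which bears C1 and N7.

Which bonds have to change? Two bonds form, C8-N7 and O5-C1, and each joins an end of partner A to an end of partner B. The product is a ring of five atoms. C8-N4 and N7-C1 start as triple bonds in the two partners and stand as ring bonds in the product. Which groups sit on the reacting atoms? A methyl group sits on C8, and C1 carries the nitrogen with its ethyl and methyl groups, so the ring ends up with one substituent at each of these two carbons.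

Do the two new bonds come in one go, or does the path stop at an intermediate that holds just one of them? The path runs in one stage. What then of the sequence within that stage? The charges are IAO charges and the bond orders are of Wiberg's kind, in the IAO basis, at B3LYP-D3(BJ)/def2-SVP. Along the path O5-C1 lags behind C8-N7.

What does the saddle point look like? The reacting atoms there form a ring of five atoms, with 2.04 Å for C8-N7 and 2.36 Å for O5-C1 at the transition state. Next come a C8-N7 distance of 1.37 Å at the product end of the path and an O5-C1 distance of 1.34 Å.

How far has each new bond come at the saddle point? C8-N7 stands at 24% of its change in bond order at the transition state, and O5-C1 stands at 16% of its change in bond order. In plain bond orders, the bond order of C8-N7 at the transition state, 0.30, is larger than that of O5-C1, 0.18. And the two triple bonds of the starting molecules? Here C8-N4 and N7-C1 show a C8-N4 bond order of 2.15 at the transition state and an N7-C1 bond order of 2.45.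

Where between the two ends does the saddle point lie? The transition state is early, and the two forming bonds have made 20% of their change in bond order on average at the transition state. The calculation gives the pair of new bonds a synchronicity of 0.79 at the transition state.

Does charge pass from one molecule to the other on the way to this point? The two partners carry a net charge of -0.01 e on partner A at the transition state and a net charge of 0.01 e on partner B at the transition state.

Now the energies. The level is M06-2X/def2-TZVP//B3LYP-D3(BJ)/def2-SVP in the gas phase and the energies are given in electronic energy, unless something else is named; a barrier is counted from the complex of the two partners. How high is the climb? The calculation finds a barrier of 22.6 kcal/mol in electronic energy above the complex of the two partners at M06-2X/def2-TZVP//B3LYP-D3(BJ)/def2-SVP in the gas phase.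

Where does the cost lie? Bending each partner into its shape at the saddle point is one entry on the account, and the interaction between the bent partners is the other. The electronic distortion energy of partner A at B3LYP-D3(BJ)/def2-SVP in the gas phase, 19.6 kcal/mol, is larger than that of partner B, 4.5 kcal/mol. The 19.6 kcal/mol of electronic energy to distort partner A, the 4.5 kcal/mol of electronic energy to distort partner B and the electronic interaction energy of -15.9 kcal/mol between them add up to the barrier of 8.2 kcal/mol in electronic energy above the separated molecules at B3LYP-D3(BJ)/def2-SVP in the gas phase.

And where does the step end? The ring closure comes out at a -56.5 kcal/mol reaction energy in electronic energy between the minima at the two ends of the path at M06-2X/def2-TZVP//B3LYP-D3(BJ)/def2-SVP in the gas phase.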